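Start with the bonds that have to be made and broken, and read them off the reaction as drawn: `N#Cc1cccc(-c2cccc(-[c:4]3[n:2][s:8][c:3](=O)[o:9]3)c2)c1>>N#Cc1cccc(-c2cccc([C:4]#[N+:2][S-:8])c2)c1.O=[C:3]=[O:9]`. Two bonds break, C4-O9 and S8-C3, and the remaining changes sit in bonds that are already there. As drawn, from left to right, this step is a loss of carbon dioxide from a 1,3,4-oxathiazol-2-one to a nitrile sulfide.

Now look at the reactant. The ring that ends it on the right has five atoms. Walk round that ring with me: C4 is joined to N2, N2 to S8, S8 to C3, C3 to O9, and O9 back to C4. C3 also carries a second oxygen outside the ring.

What do you get when you cut the two bonds? C3 leaves with both of its oxygens as carbon dioxide, and C4, N2 and S8 remain as a chain on the middle benzene ring. In that chain C4-N2 is drawn as a triple bond, with a plus charge on N2 and a minus charge on S8. In carbon dioxide C3-O9 rises to a double bond. The cyano group and the two benzene rings stand the same on both sides of the arrow, so your eyes can stay on the five ring atoms.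

Two conventions come in here, and we need them from now on. Unless something else is named, an energy here is an electronic energy at B3LYP-D3(BJ)/def2-SVP in the gas phase, and a barrier is counted from the minimum at the reactant end of the path. Bond orders are Wiberg bond orders in the IAO basis.

Do C4-O9 and S8-C3 break together or one after the other? Along the path C4-O9 changes before S8-C3. Along the path the bonds change in one stage.

Let us go along the path. Where does the transition state lie? The transition state lies at 48% of the stretch of the path in which the bonds change. Judged by how far the bond changes have come, the transition state is late. Now look at C4-O9 and S8-C3 at that point. 48% into the stretch of the path in which the bonds change, the electronic energy at B3LYP-D3(BJ)/def2-SVP in the gas phase stands at 34.0 kcal/mol above the minimum at the reactant end of the path; C4-O9 is 2.05 Å long (bond order 0.27), S8-C3 is 2.19 Å long (0.53). Which of the two has come further at the transition state? At the transition state, C4-O9 is further along than S8-C3.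

How high is the barrier? The calculation gives a 34.0 kcal/mol barrier in electronic energy above the minimum at the reactant end of the path at B3LYP-D3(BJ)/def2-SVP in the gas phase. Right beside it stands a 41.6 kcal/mol barrier in electronic energy above the minimum at the reactant end of the path at ωB97M-V/def2-TZVP//B3LYP-D3(BJ)/def2-SVP in the gas phase.

Go on past the saddle point and keep your eye on C4-O9 and S8-C3. 74% into the stretch of the path in which the bonds change, the electronic energy at B3LYP-D3(BJ)/def2-SVP in the gas phase stands at 28.0 kcal/mol above the minimum at the reactant end of the path; C4-O9 is 2.30 Å long (bond order 0.07), S8-C3 is 2.44 Å long (0.26). At 74% of that stretch the path is not yet at its end: the energy there lies 19.5 kcal/mol above the minimum at the product end of the path. The calculation finds a reaction energy of 8.5 kcal/mol in electronic energy between the minima at the two ends of the path at B3LYP-D3(BJ)/def2-SVP in the gas phase. B3LYP-D3(BJ)/def2-SVP puts this step's reaction energy too low: on the same geometries ωB97M-V/def2-TZVP gives +17.7 kcal/mol.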